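`CC(=O)[N-:5][N+:8](C)=[CH2:7].c1ccc([C:6]#[CH:2])nc1>>CC(=O)[N:5]1[N:8](C)[CH2:7][C:6](c2ccccn2)=[CH:2]1`

`CC(=O)[N-:5][N+:8](C)=[CH2:7].Fc1ccc([C:6]#[CH:2])cc1>>CC(=O)[N:5]1[N:8](C)[CH2:7][C:6](c2ccc(F)cc2)=[CH:2]1`

Read from left to right, both reactions drawn here are of one class: each is a 1,3-dipolar cycloaddition of an azomethine imine to an alkyne.

The single change between the two structures is the group on C6: the 2-pyridyl member carries a 2-pyridyl ring there, the 4-fluorophenyl member a 4-fluorophenyl ring. C6 is an atom that gains a bond. In both members the varied group is attached directly to it, through a ring carbon. In the 2-pyridyl group the ring nitrogen is bonded to that attached ring carbon; in the 4-fluorophenyl group the fluorine stands on the ring carbon para to it. Everything else is shared. The azomethine imine is the same molecule in both members: N8 bears a methyl group and a positive formal charge and is double-bonded to the methylene carbon C7, and it is single-bonded to N5, which bears an acetyl group and a negative formal charge. The alkyne partner is terminal in both: C6 is triple-bonded to C2, and C2 carries a hydrogen. Two bonds form, C7-C6 and N5-C2, and none breaks as drawn. C7-N8 drops to a single bond and C6-C2 drops to a double bond. Each product is a neutral five-membered ring with two adjacent nitrogens. Its ring runs N5, N8, C7, C6, C2, with the acetyl group on N5, the methyl group on N8 and the varied group on C6.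

Every barrier below is an electronic energy at B3LYP-D3(BJ)/def2-SVP; both members' barriers are counted from the separated molecules; no structure is optimised anew in the solvent model: the geometries are the gas-phase ones; no lower barrier is named where the two lie within 1.0 kcal/mol.

The barriers in the gas phase are 3.5 kcal/mol for the 2-pyridyl member and 8.5 kcal/mol for the 4-fluorophenyl member: the two lie 5.0 kcal/mol apart, and the 2-pyridyl member has the lower barrier.

The 2-pyridyl member comes to a barrier of 7.7 kcal/mol in a conductor-like polarizable continuum model of acetonitrile, the 4-fluorophenyl member to one of 11.1 kcal/mol; the 2-pyridyl member's is the lower by 3.4 kcal/mol.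

From the gas phase to the conductor-like model of acetonitrile the 2-pyridyl member's barrier moves by +4.2 kcal/mol and the 4-fluorophenyl member's by +2.6 kcal/mol; the 4-fluorophenyl member's barrier less the 2-pyridyl member's makes a gap of +5.0 kcal/mol before the change and of +3.4 kcal/mol after, a move of 1.6 kcal/mol.

Among 57 counted pairs that 70 reactions of the class form, the same change of medium moves a barrier by 2.3 kcal/mol in the median and a pair's gap by 0.5 kcal/mol, sizes without sign; eight of ten gaps move by 0.9 kcal/mol or less; counted over the 42 pairs whose gap is called in the gas phase: the same order in the conductor-like model of acetonitrile in 36, the other order in none, too close to call in 6; the count holds this pair too.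

For a further pair of this class, the gap in the conductor-like model of acetonitrile is estimated as the gap in the gas phase, plus or minus 0.9 kcal/mol in eight cases of ten; a single barrier is another matter: its median move, 2.3 kcal/mol, is at least twice the gap's, 0.5 kcal/mol; what is counted is how the change of medium carries through a pair, not the error of the continuum model.

This pair's gap moves by 1.6 kcal/mol, beyond the 0.9 kcal/mol that eight of ten keep; the order of the two holds, with the 2-pyridyl member the lower in the gas phase as in the conductor-like model of acetonitrile.

How often such an estimate holds was counted on some computed cases of the class; for further cases it may hold less often.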